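`C/[N:6]=[N+:2](\C)[N-:5]C(=O)C(F)(F)F.c1csc([C:4]#[CH:7])c1`

Which bonds have to be made and broken between N6, N5, C4 and C7 in `C/[N:6]=[N+:2](\C)[N-:5]C(=O)C(F)(F)F.c1csc([C:4]#[CH:7])c1>>C[N:6]1[N:2](C)[N:5](C(=O)C(F)(F)F)[C:4](c2cccs2)=[CH:7]1`? The step drawn here, read from left to right, is a 1,3-dipolar cycloaddition of an azimine to an alkyne.

Two bonds form, N6-C7 and N5-C4, each between an end of the azimine and an end of the alkyne, and in the drawing no bond breaks. N6-N2 drops to a single bond. C7-C4, a triple bond in the alkyne, is a double bond in the product.

What is the azimine as drawn? It is an open chain of three nitrogens, N6, N2 and N5, with N6-N2 as its double bond. N2 carries a formal positive charge and N5 a formal negative one.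

What sits on those nitrogens? N6 and N2 each bear a methyl group. N5 bears a trifluoroacetyl group, bonded through its carbonyl carbon, and the three fluorines stand on the carbon next to it.

What does the alkyne carry? C7 is its terminal carbon and bears a hydrogen. C4 bears a thiophene ring, bonded through the ring carbon next to sulfur.

What is the product? It is a five-membered ring of three nitrogens and two carbons, drawn with no formal charges. Each of the three nitrogens has three single bonds.

All barriers rest on electronic energies from B3LYP-D3(BJ)/def2-SVP; a solvent model enters by single points alone, on the geometries optimised in the gas phase; as its zero a barrier has the separated molecules. For this step the calculation gives a barrier of 5.0 kcal/mol in the gas phase and of 8.0 kcal/mol in a conductor-like polarizable continuum model of toluene; that makes a shift of +3.0 kcal/mol. With 406 steps of this class counted, the shifts centre on a median of +2.0 kcal/mol, with eight of ten inside +0.8 kcal/mol to +3.3 kcal/mol; this step, itself counted, lies within that span. Turning to a further step of this class, to get the barrier in the conductor-like model of toluene, add 2.0 kcal/mol to the one in the gas phase; the margin on that is 1.3 kcal/mol (so far does the span reach from its median); that margin is on the change of medium alone; at 1.3 kcal/mol the margin is over half of the median's 2.0 kcal/mol: the rule says which way the barrier shifts rather than how far. Taking this step as the case, 5.0 kcal/mol plus 2.0 kcal/mol is 7.0 kcal/mol; the barrier computed in the conductor-like model of toluene is 8.0 kcal/mol; the gap, 1.0 kcal/mol, lies inside the margin; had nothing been added, 3.0 kcal/mol would lie between the two. B3LYP-D3(BJ)/def2-SVP puts this step's gas-phase barrier too low: on the same geometries ωB97M-V/def2-TZVP gives 13.1 kcal/mol.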